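In `C/[N:9]=[CH:1]/[O:5][C:4](=O)c1ccncc1>>C[N:9]([CH:1]=[O:5])[C:4](=O)c1ccncc1`, a methyl group sits on N9, one hydrogen on C1, and a pyridine ring on the carbonyl carbon C4. As drawn, from left to right, this step is a Mumm rearrangement. The reactant `C/[N:9]=[CH:1]/[O:5][C:4](=O)c1ccncc1` is an open chain in which O5 bridges two carbons: C4 of the acyl group on one side and, on the other, C1, which carries a double bond to N9. The product `C[N:9]([CH:1]=[O:5])[C:4](=O)c1ccncc1` is an imide: N9 bears two carbonyl carbons, C4 of the acyl group and C1 of a formyl group. Each side is one neutral molecule with no formal charge on any atom. The four reacting atoms lie in an open chain on both sides, in the order N9, C1, O5, C4 in the reactant and O5, C1, N9, C4 in the product. N9-C4 forms, a new bond between the nitrogen and the acyl carbon. O5-C4 breaks, and O5 remains bonded to C1 alone. At C1, the drawn orders change: C1-N9 drops to a single bond and C1-O5 rises to a double bond. C4 is thus the carbonyl carbon of an ester link in the reactant and of an amide link in the product. N9 has two bonded neighbours in the reactant and three in the product. The class is one in which one molecule becomes another; for both reaction energies the reactant side's energy is taken off the product side's: a difference between the reactant and the product, each at its lowest located minimum; the geometries, the harmonic frequencies and the energies all come from one level, B3LYP-D3(BJ)/def2-SVP in the gas phase; free energies are for ideal gases at 298.15 K, each species at 1 atm. This step's reaction energy: -19.5 kcal/mol in electronic energy, -18.0 kcal/mol in free energy; the correction is +1.5 kcal/mol. The number of molecules stays the same, so translation and nearly all rotation carry over: the entropy term alone comes to +0.8 kcal/mol; the remaining +0.7 kcal/mol of the correction comes from zero-point energy and thermal enthalpy. Whatever the class, over 14,077 computed steps in which one molecule becomes another, the largest with 26 non-hydrogen atoms, the corrections centre on a median of 0.0 kcal/mol, with four in five between -1.7 kcal/mol and +2.8 kcal/mol; so a step of no known class is estimated by its electronic reaction energy unchanged, with 2.8 kcal/mol as the margin. The 147 steps counted for this class have their median correction at +1.7 kcal/mol, and four in five of the corrections lie between +1.0 kcal/mol and +2.3 kcal/mol; the step told here stands inside that range. To estimate the reaction energy in free energy of a further step of this class, add 1.7 kcal/mol to its electronic reaction energy and allow 0.7 kcal/mol, that range's farthest reach from its median; the margins told here describe the correction's spread, not the reaction energy's accuracy. This step by the coarser rule: -19.5 kcal/mol unchanged, against -18.0 kcal/mol from the calculation, a gap of 1.5 kcal/mol, inside that rule's margin of 2.8 kcal/mol. With the class known, -19.5 kcal/mol plus 1.7 kcal/mol comes to -17.8 kcal/mol, which leaves 0.2 kcal/mol to the computed -18.0 kcal/mol, inside the class's margin of 0.7 kcal/mol; of the two the class's rule lands nearer.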